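Notes to self on this step, so I can reread it cold: `[CH3:5][OH:1].FC(F)[C:4](C(F)(F)F)=[O:6]>>[CH2:5]=[O:1].FC(F)[C@@H:4](C(F)(F)F)[OH:6]`.

The forecaster pictured one cyclic move of both hydrogens, with H5 going over as a hydride and H1 going over as a proton. It reasoned that the difluoromethyl and trifluoromethyl groups on C4 would pull electron density away strongly and would leave C4 eager for hydride. The forecaster argued that the carbonyl should be destabilised against its tetrahedral alcohol, so the step should run clearly exothermic and the barrier should sit below that of an ordinary ketone. It also thought the alcohol should be a weak hydride donor, which would keep the barrier up despite the eager acceptor. It judged the barrier from those two opposing pulls. The forecaster argued that the same fluorinated groups should make O6 a poor proton acceptor. It concluded that the proton should trail the hydride and that H1 should stay closer to O1 than to O6. It expected O1-H1 to stretch only modestly and H1-O6 to stay clearly longer. The forecaster inferred an early transition state from the exothermic step and from a proton that had hardly moved.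

Now the drawing itself. As drawn, from left to right, this step is an uncatalysed transfer of two hydrogens from an alcohol to a carbonyl group. Partner A is `[CH3:5][OH:1]`, which bears O1, C5, H5 and H1, and partner B is `[O:6]=[C:4](C(F)F)C(F)(F)F`, which bears C4 and O6. C5 carries O1 and H5, O1 carries H1, and C4 carries O6 along with the difluoromethyl and trifluoromethyl groups. Going left to right, H5-C5 and O1-H1 break, while H5-C4 and H1-O6 form. C5-O1 rises to a double bond and C4-O6 drops to a single bond.

How high is the climb? Energies are given in electronic energy at ωB97M-V/def2-TZVP//B3LYP-D3(BJ)/def2-SVP in the gas phase, unless something else is named, and a barrier is counted from the separated molecules. The saddle point stands at a barrier of 23.5 kcal/mol in electronic energy above the separated molecules at ωB97M-V/def2-TZVP//B3LYP-D3(BJ)/def2-SVP in the gas phase. The blind forecast of 31.0 kcal/mol for the barrier in electronic energy above the separated molecules at ωB97M-V/def2-TZVP//B3LYP-D3(BJ)/def2-SVP in the gas phase was 7.5 kcal/mol too high. Across the step as drawn, the calculation has a reaction energy in electronic energy between the separate, relaxed molecules of the two sides at ωB97M-V/def2-TZVP//B3LYP-D3(BJ)/def2-SVP in the gas phase that comes to -7.3 kcal/mol.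

What do the frontier orbitals of the two partners look like? Partner A has the HOMO of partner A at -7.3 eV at B3LYP-D3(BJ)/def2-SVP and the LUMO of partner A at 1.4 eV at B3LYP-D3(BJ)/def2-SVP. Partner B has the HOMO of partner B at -8.5 eV at B3LYP-D3(BJ)/def2-SVP and the LUMO of partner B at -2.6 eV at B3LYP-D3(BJ)/def2-SVP. The gap from the HOMO of partner B to the LUMO of partner A at B3LYP-D3(BJ)/def2-SVP, 9.9 eV, is larger than the gap from the HOMO of partner A to the LUMO of partner B at B3LYP-D3(BJ)/def2-SVP, 4.6 eV.

Now the geometry of the saddle point. Where does H1 stand? On the O1 side the calculation has O1-H1 measuring 0.97 Å at the reactant end of the path and O1-H1 measuring 1.13 Å at the transition state. The forecast of 1.10 Å for O1-H1 was 0.03 Å too short, which counts as a hit. On the O6 side the optimised structure has H1-O6 measuring 0.98 Å at the product end of the path and H1-O6 measuring 1.27 Å at the transition state. The forecast of 1.35 Å for H1-O6 was 0.08 Å too long, which counts as a hit. And H5? It shows H5-C5 measuring 1.36 Å and H5-C4 measuring 1.33 Å.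

For what comes next, bond orders are Wiberg bond orders in the IAO basis and charges are IAO charges, at B3LYP-D3(BJ)/def2-SVP. How far has each bond come? Around H5 the saddle point has an H5-C5 bond order of 0.45 at the transition state and an H5-C4 bond order of 0.47. Around H1 it has an O1-H1 bond order of 0.50 and an H1-O6 bond order of 0.36. The two heavy-atom bonds carry a C5-O1 bond order of 1.33 and a C4-O6 bond order of 1.35. Around H5, H5-C5 stands at 52% of its change in bond order, and H5-C4 stands at 51% of its change in bond order. Around H1, O1-H1 stands at 45% of its change in bond order, and H1-O6 stands at 46% of its change in bond order. Across the two partners, partner A has given up 0.30 e of charge at the transition state, and partner B has taken up 0.30 e of charge at the transition state. Along the path the bonds change in one stage. On average the four forming and breaking bonds stand at 49% of their change in bond order at the transition state. Over the whole saddle point the calculation also has a synchronicity of 0.96 at the transition state. The blind forecast that the transition state would be early does not hold: the saddle point is central.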